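Look at what sits on the two ends of the seven-carbon chain in this drawing: `c1coc([CH2:8]/[CH:4]=[CH:3]\[CH:6]=[CH:1]/[CH:10]=[CH2:11])n1>>c1coc(/[CH:8]=[CH:4]/[CH:3]=[CH:6]\[CH:1]=[CH:10]/[CH3:11])n1`. As drawn, from left to right, this step is a [1,7]-sigmatropic hydrogen shift.

C8 is a methylene carbon with two hydrogens, H8 among them, and it is bonded straight to the oxazole ring, at the ring carbon lying between the ring oxygen and the ring nitrogen. That ring has five atoms. The other neighbour of C8 is C4, where an open chain of alternating double and single bonds begins: C4-C3 is double, C3-C6 single, C6-C1 double, C1-C10 single and C10-C11 double. C11 is a terminal methylene carbon with two hydrogens and no substituent. The double bonds C4-C3 and C6-C1 are both drawn cis. C4, C3, C6, C1 and C10 each bear one hydrogen and nothing else, so the oxazole ring, on C8, is the one group the chain carries.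

H8-C8 breaks and H8-C11 forms; these are the one bond broken and the one bond formed. The rest of the change lies in the carbon chain: C8-C4 rises to a double bond, C4-C3 drops to a single bond, C3-C6 rises to a double bond, C6-C1 drops to a single bond, C1-C10 rises to a double bond, and C10-C11 drops to a single bond. The oxazole ring is drawn the same on both sides.

In the product the ring is joined directly to a double bond: C8 now bears one hydrogen, and the new C8-C4 double bond is drawn trans. The new double bonds C3-C6 and C1-C10 are drawn cis, and C11 now bears three hydrogens, a methyl group at the end of the chain.

Counted from the reactant at its lowest located minimum; in this class one molecule passes through the saddle point; all at B3LYP-D3(BJ)/def2-SVP in the gas phase, the geometries and harmonic frequencies too. Added here is the change in zero-point energy, the energy that a molecule's vibrations keep even at absolute zero. A correction of -2.7 kcal/mol leads from 17.1 kcal/mol in electronic energy to 14.4 kcal/mol with zero-point energy. 333 reactions of the class are counted: their median correction is -2.6 kcal/mol, and four of five run from -3.0 kcal/mol to -2.2 kcal/mol. What to try on a further reaction of the class: take off 2.6 kcal/mol, allow a margin of 0.4 kcal/mol; at least four cases in five stayed inside that. For this reaction the median correction gives 14.5 kcal/mol, the computed barrier 14.4 kcal/mol: a gap of 0.1 kcal/mol, inside the margin.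

How often such an estimate holds was counted on some computed cases of the class; for further cases it may hold less often.

On the same geometries the more reliable ωB97M-V/def2-TZVP gives this step an electronic barrier of 24.4 kcal/mol.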